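I read the groups first. The azide is `[N-:4]=[N+:9]=[N:1]c1c(F)c(F)c(F)c(F)c1F`, and it is common to both reactions. N1 carries the pentafluorophenyl ring. One alkene is `C[C:7](C)=[CH:8]OC(F)(F)F`, the other is `C[C:7](C)=[CH:8]CC#N`. In both, C7 carries two methyl groups. In both, C8 carries one hydrogen and the group that varies. In the trifluoromethoxy member, oxygen is bonded directly to C8. In the cyanomethyl member, a saturated carbon stands between C8 and the cyano group.

I write one member out in full: `Fc1c(F)c(F)c([N:1]=[N+:9]=[N-:4])c(F)c1F.C[C:7](C)=[CH:8]OC(F)(F)F>>C[C:7]1(C)[N:1](c2c(F)c(F)c(F)c(F)c2F)[N:9]=[N:4][C@H:8]1OC(F)(F)F`. N1-C7 forms. N4-C8 forms. C7-C8 drops to a single bond. N1-N9 drops to a single bond. The product ring has five atoms. I commit to this: the change sits on an atom that gains a bond.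

What would one guess from these drawings? The forecaster reasoned that the azide would be electron-poor and that the filled pi orbital of the alkene would feed the empty orbital of the dipole. Whatever raised the alkene pi level should lower the barrier. The forecaster reasoned that the cyanomethyl group would act only through the sigma framework as a mild withdrawer. The forecaster expected the oxygen lone pair of the trifluoromethoxy group to push into the pi system. It expected the trifluoromethyl group to drain much of that donation. The forecaster concluded that this alkene should still be the more nucleophilic of the two. It expected the trifluoromethoxy member to have the lower barrier, and the gap would stay limited by the weak donation.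

Before I compare anything, I fix the terms: unless something else is named, barriers are counted from the separated molecules and given in electronic energy, in the gas phase, at ωB97M-V/def2-TZVP//B3LYP-D3(BJ)/def2-SVP. Which member sits where? The blind forecast that the trifluoromethoxy member would have the lower barrier does not hold: the barrier in electronic energy above the separated molecules at ωB97M-V/def2-TZVP//B3LYP-D3(BJ)/def2-SVP in the gas phase for the trifluoromethoxy member, 19.7 kcal/mol, is higher than that for the cyanomethyl member, 16.0 kcal/mol. Member to member, the barrier in electronic energy above the separated molecules at ωB97M-V/def2-TZVP//B3LYP-D3(BJ)/def2-SVP in the gas phase of the trifluoromethoxy member lies 3.7 kcal/mol above that of the cyanomethyl member. The blind forecast of 2.5 kcal/mol for the gap by which the trifluoromethoxy member would lie below the other, both barriers taken in electronic energy above the separated molecules at ωB97M-V/def2-TZVP//B3LYP-D3(BJ)/def2-SVP in the gas phase, came out 6.2 kcal/mol too large.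

Now I look inside the transition states. One more term is needed: by bond order is meant the Wiberg bond order in the IAO basis, at B3LYP-D3(BJ)/def2-SVP. The change sits on C8. I ask about N4-C8, and then N1-C7. For the cyanomethyl member, N1-C7 at the transition state of the cyanomethyl member, 2.23 Å, is longer than N4-C8, 2.07 Å. For the trifluoromethoxy member, N1-C7 at the transition state of the trifluoromethoxy member, 2.22 Å, is longer than N4-C8, 2.08 Å. Set side by side, the two members are about the same in the N1-C7 distance, the N4-C8 distance, the share of its change in bond order that N1-C7 has made and the share of its change in bond order that N4-C8 has made, all at the transition state. On the position along the path, the transition state is early in both members.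

Where does the step end? The reaction energy in electronic energy between the separate, relaxed molecules of the two sides at ωB97M-V/def2-TZVP//B3LYP-D3(BJ)/def2-SVP in the gas phase for the trifluoromethoxy member, -30.9 kcal/mol, is higher than that for the cyanomethyl member, -34.3 kcal/mol.

I finish at the level of the geometries: the barrier in electronic energy above the separated molecules at B3LYP-D3(BJ)/def2-SVP in the gas phase for the trifluoromethoxy member, 13.1 kcal/mol, is higher than that for the cyanomethyl member, 8.5 kcal/mol.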